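`N#CC[N:3]=[N+:4]=[N-:8].Fc1ccc([C:2]#[CH:7])cc1`

Notes to self on the azide plus alkyne step, bonds up front. N3-C7 forms and N8-C2 forms; those are the two new bonds, and no bond of the drawn structures breaks outright. The whole labelled reaction is `N#CC[N:3]=[N+:4]=[N-:8].Fc1ccc([C:2]#[CH:7])cc1>>N#CC[n:3]1[n:4][n:8][c:2](-c2ccc(F)cc2)[cH:7]1`.

Reading the structures. The azide is `N#CC[N:3]=[N+:4]=[N-:8]`: N3 carries the methylene group that leads on to the cyano group, N4 is the middle nitrogen with the formal positive charge, N8 is the terminal nitrogen with the formal negative charge. The alkyne is `Fc1ccc([C:2]#[CH:7])cc1`: C2 is the carbon attached to the fluorophenyl ring, C7 is the terminal carbon with its hydrogen. So the substituted nitrogen N3 meets the terminal carbon C7, and the terminal nitrogen N8 meets the aryl-bearing carbon C2. The product `N#CC[n:3]1[n:4][n:8][c:2](-c2ccc(F)cc2)[cH:7]1` has a five-membered ring made of three nitrogens and two carbons, with the aryl group on C2 and the cyanomethyl group on N3. In the drawing, the triple bond between C7 and C2 ends up as a ring bond of the triazole.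

Bookkeeping on how the numbers hang together. The saddle point and the minima on both sides were optimised once, at B3LYP-D3(BJ)/def2-SVP in the gas phase. Every other level is a single point on those same optimised structures. Convention for everything below: the level is B3LYP-D3(BJ)/def2-SVP in the gas phase and the energies are given in electronic energy, unless something else is named; a barrier is counted from the separated molecules.

Questions I want answered for later. What does the barrier do when the geometry's own level is exchanged for each of the three others? By how many kcal/mol in each case? And what are the barriers themselves?

Shifts, taken one level after another. Starting with the Minnesota one, set against B3LYP-D3(BJ)/def2-SVP, M06-2X/6-311+G(d,p)//B3LYP-D3(BJ)/def2-SVP raises the barrier, counted from the separated molecules, by 5.8 kcal/mol, both in electronic energy in the gas phase. Next, staying with that basis set, set against B3LYP-D3(BJ)/def2-SVP, ωB97X-D/6-311+G(d,p)//B3LYP-D3(BJ)/def2-SVP raises the barrier, counted from the separated molecules, by 5.6 kcal/mol, both in electronic energy in the gas phase. Then, with the basis set of the optimisation, set against B3LYP-D3(BJ)/def2-SVP, ωB97X-D/def2-SVP//B3LYP-D3(BJ)/def2-SVP raises the barrier, counted from the separated molecules, by 4.1 kcal/mol, both in electronic energy in the gas phase.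

Now the barriers in that order. As the reference, the optimisation level itself has a barrier in electronic energy above the separated molecules at B3LYP-D3(BJ)/def2-SVP in the gas phase that comes to 14.4 kcal/mol. The single point that comes next yields a barrier in electronic energy above the separated molecules at M06-2X/6-311+G(d,p)//B3LYP-D3(BJ)/def2-SVP in the gas phase that comes to 20.1 kcal/mol. After it stands a barrier in electronic energy above the separated molecules at ωB97X-D/6-311+G(d,p)//B3LYP-D3(BJ)/def2-SVP in the gas phase that comes to 20.0 kcal/mol. The remaining entry for this saddle point is a barrier in electronic energy above the separated molecules at ωB97X-D/def2-SVP//B3LYP-D3(BJ)/def2-SVP in the gas phase that comes to 18.4 kcal/mol.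

Reaction energies, kept apart from the barriers, same order. For the optimisation level the calculation gives a reaction energy in electronic energy between the separate, relaxed molecules of the two sides at B3LYP-D3(BJ)/def2-SVP in the gas phase that comes to -74.6 kcal/mol. Then comes a reaction energy in electronic energy between the separate, relaxed molecules of the two sides at M06-2X/6-311+G(d,p)//B3LYP-D3(BJ)/def2-SVP in the gas phase that comes to -73.3 kcal/mol. The third entry is a reaction energy in electronic energy between the separate, relaxed molecules of the two sides at ωB97X-D/6-311+G(d,p)//B3LYP-D3(BJ)/def2-SVP in the gas phase that comes to -74.9 kcal/mol. The list closes with a reaction energy in electronic energy between the separate, relaxed molecules of the two sides at ωB97X-D/def2-SVP//B3LYP-D3(BJ)/def2-SVP in the gas phase that comes to -81.3 kcal/mol.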